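`CS/[CH:9]=[CH:2]/[CH:6]=[CH2:5].FC(F)[CH:8]=[O:3]`

What does exchanging the methylthio group on C9 of a diene for a nitro group do to the barrier of its ring-forming addition to an aldehyde?

As drawn, the methylthio member is `CS/[CH:9]=[CH:2]/[CH:6]=[CH2:5].FC(F)[CH:8]=[O:3]>>CS[C@H:9]1[CH:2]=[CH:6][CH2:5][C@H:8](C(F)F)[O:3]1`. Its diene carries the methylthio group on C9, one of its two ends, while the other end, C5, is a bare methylene. The aldehyde carries a difluoromethyl group on C8. In the nitro member the diene is `[CH2:5]=[CH:6]/[CH:2]=[CH:9]/[N+](=O)[O-]`, with the nitro group on that same carbon and the aldehyde unchanged. Two bonds form, C5-C8 and C9-O3, and a six-membered ring closes. The group that varies sits directly on C9, an atom that forms a new bond.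

The forecaster reasoned that the two fluorines pull density from C8 and make the aldehyde the electron acceptor. It reasoned that the sulfur lone pairs push density into the diene and polarise it the same way as the aldehyde. It argued that the nitro group withdraws density from C9 and leaves an electron-poor diene facing an electron-poor aldehyde. The forecaster expected the methylthio member to have the lower barrier and named a size for the gap.

Unless something else is named, barriers are counted from the separated molecules and given in electronic energy, in the gas phase, at ωB97M-V/def2-TZVP//B3LYP-D3(BJ)/def2-SVP. On the order of the two members, the blind forecast that the methylthio member would have the lower barrier holds: the barrier in electronic energy above the separated molecules at ωB97M-V/def2-TZVP//B3LYP-D3(BJ)/def2-SVP in the gas phase for the methylthio member, 13.5 kcal/mol, is lower than that for the nitro member, 23.2 kcal/mol. The blind forecast of 6.0 kcal/mol for the gap by which the methylthio member would lie below the other, both barriers taken in electronic energy above the separated molecules at ωB97M-V/def2-TZVP//B3LYP-D3(BJ)/def2-SVP in the gas phase, came out 3.7 kcal/mol too small. In the calculation, the barrier in electronic energy above the separated molecules at ωB97M-V/def2-TZVP//B3LYP-D3(BJ)/def2-SVP in the gas phase of the nitro member lies 9.7 kcal/mol above that of the methylthio member. Beside this stands a second pair of barriers: the barrier in electronic energy above the separated molecules at B3LYP-D3(BJ)/def2-SVP in the gas phase for the nitro member, 16.7 kcal/mol, is higher than that for the methylthio member, 6.7 kcal/mol.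

Now the transition states. The varied group stands on C9. The bond to ask about next is C9-O3. Charges are IAO charges and bond orders are Wiberg bond orders in the IAO basis, at B3LYP-D3(BJ)/def2-SVP. For this bond, the share of its change in bond order that C9-O3 has made at the transition state of the nitro member, 33%, is larger than that at the transition state of the methylthio member, 22%. Turning to the other new bond and its carbon, the two members are about the same in the share of its change in bond order that C5-C8 has made and the charge on C8, all at the transition state. Within the methylthio member, C5-C8 is further along than C9-O3 at the transition state of the methylthio member. The transition state is early in both members.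

The carbon that carries the varied group comes next: the charge on C9 at the transition state of the methylthio member, -0.14 e, is more negative than that at the transition state of the nitro member, 0.04 e. At the other end of the diene, the charge on C5 at the transition state of the methylthio member, -0.31 e, is more negative than that at the transition state of the nitro member, -0.28 e.

The step ends in the ring `CS[C@H]1C=CC[C@H](C(F)F)O1` or its nitro counterpart `O=[N+]([O-])[C@@H]1C=CC[C@@H](C(F)F)O1`, and the reaction energy in electronic energy between the separate, relaxed molecules of the two sides at ωB97M-V/def2-TZVP//B3LYP-D3(BJ)/def2-SVP in the gas phase for the methylthio member, -36.4 kcal/mol, and that for the nitro member, -37.4 kcal/mol, are about the same.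

One reacting atom remains, the oxygen of the aldehyde: the charge on O3 at the transition state of the methylthio member, -0.50 e, is more negative than that at the transition state of the nitro member, -0.42 e.

Does the charge on O3 go along with the barrier here?

In this pair the lower barrier in electronic energy above the separated molecules at ωB97M-V/def2-TZVP//B3LYP-D3(BJ)/def2-SVP in the gas phase goes with the more negative charge on O3 at the transition state.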